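The bonds to be made and broken can be read from the labels of the reaction: `COC[S:1]C.Clc1ccc([C:9](=[O:4])[O:5][OH:6])cc1>>COC[S@@:1](C)=[O:6].Clc1ccc([C:9]([OH:4])=[O:5])cc1`. As drawn, from left to right, this step is an oxidation of a sulfide or thiophene at sulfur by a peracid. S1-O6 and H6-O4 have to form, while O6-H6 and O6-O5 have to break.

What does the sulfur partner bring to the step? It is an open chain with no ring and no formal charge. S1 has two carbon neighbours and no bond to oxygen: a methyl group stands on one side and a methoxymethyl group on the other. The methylene carbon of that second group lies between S1 and the ether oxygen.

What does the peracid bring? Its benzene ring carries two groups in para positions, a chlorine atom and the carbon C9. C9 bears O4 through a double bond and O5 through a single bond. O5 is linked to O6, and O6 carries H6, the one hydrogen of the peroxy group. No atom of this molecule has a formal charge either.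

Where do the two atoms at the end of that chain go? O6 passes to S1, and H6 passes to O4, the oxygen that is drawn as the carbonyl oxygen at the start. O5 stays on C9.

What is new in the products? S1 now bears O6 through a double bond beside its two carbon groups, and it is drawn with a defined configuration. At C9, O5-C9 rises to a double bond and C9-O4 drops to a single bond, and O4 carries the former H6.

Barriers from the separated molecules, in electronic energy, in the gas phase, on geometries optimised at B3LYP-D3(BJ)/def2-SVP. The barrier of this step: 19.1 kcal/mol at M06-2X/def2-TZVP; 15.8 kcal/mol at ωB97M-V/def2-TZVP; the move, -3.3 kcal/mol. Among the 56 steps of its class computed alike the median move is -3.1 kcal/mol; between -3.6 kcal/mol and -2.9 kcal/mol lie eight of ten: this step lies inside that span. For a next step of this class computed alike: add the class's median to the barrier at M06-2X/def2-TZVP and allow for 0.5 kcal/mol: so near the sum came to the barrier at ωB97M-V/def2-TZVP in eight of ten or more of these steps. For this step too the sum came within the allowance: 16.0 kcal/mol, 0.2 kcal/mol from its barrier at ωB97M-V/def2-TZVP.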